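`COC(=O)[CH:8]=[N+:1]=[N-:4].COB(OC)[C:5]#[CH:9]`

Nothing here is taken on trust, so the drawings come before any number. What sits on the reacting atoms? The alkyne `[CH:9]#[C:5]B(OC)OC` is the same throughout: C5 carries the boron with its two methoxy groups, and C9 carries a hydrogen. The other partner is a diazo compound, in which C8 is the carbon end, N1 is the middle nitrogen with the formal plus charge, and N4 is the terminal nitrogen with the formal minus charge. Labelled for the methoxycarbonyl member, the whole step is `COC(=O)[CH:8]=[N+:1]=[N-:4].COB(OC)[C:5]#[CH:9]>>COB(OC)[C:5]1=[CH:9][C@@H:8](C(=O)OC)[N:1]=[N:4]1`.

What do all members share? In each of them two bonds form, C8-C9 and N4-C5, while C8-N1 drops to a single bond and C5-C9 drops from a triple to a double bond. At the transition state of every member the reacting atoms form a ring of five atoms. In the product the boron stays on C5, which is now bonded to N4, and the group stays on C8, which is now bonded to C9.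

That group is the one thing that changes, and it stands directly on a reacting atom. The methoxycarbonyl member `COC(=O)[CH:8]=[N+:1]=[N-:4]` has a carbonyl carbon on C8. The hydrogen member `[CH2:8]=[N+:1]=[N-:4]` has two hydrogens on C8 and a methylene end. The methyl member `C[CH:8]=[N+:1]=[N-:4]` has a saturated carbon there. The acetyl member `CC(=O)[CH:8]=[N+:1]=[N-:4]` again has a carbonyl carbon on C8, and the ethyl member `CC[CH:8]=[N+:1]=[N-:4]` again has a saturated carbon. As drawn, then, the five fall into three kinds: carbonyl carbon on C8, saturated carbon on C8, and hydrogen alone. Do these three kinds still mean anything once energies are in? The drawings give no answer to that, and they leave a second question open: do the two new bonds come on at an equal pace?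

Energies need a convention before they mean anything: barriers are counted from the complex of the two partners; unless something else is named they are given in electronic energy, in the gas phase, at ωB97M-V/def2-TZVP//B3LYP-D3(BJ)/def2-SVP. How high is the climb for each member? The step comes out, in rising order of the barrier in electronic energy above the complex of the two partners at ωB97M-V/def2-TZVP//B3LYP-D3(BJ)/def2-SVP in the gas phase: the methyl member, 13.8 kcal/mol, and the ethyl member, 14.5 kcal/mol, about the same; the hydrogen member, 16.0 kcal/mol; the acetyl member, 20.7 kcal/mol, and the methoxycarbonyl member, 21.5 kcal/mol, about the same. Across the series that is a range of 7.7 kcal/mol between the lowest and the highest value of the barrier in electronic energy above the complex of the two partners at ωB97M-V/def2-TZVP//B3LYP-D3(BJ)/def2-SVP in the gas phase in the series. Does a second method give a span of its own? The calculation returns a range of 7.9 kcal/mol between the lowest and the highest value of the barrier in electronic energy above the complex of the two partners at B3LYP-D3(BJ)/def2-SVP in the gas phase in the series.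

A barrier by itself leaves open what else changes from member to member, so the quantities have to be taken one at a time. The bonds come first, and the term needs defining: the bond orders are of Wiberg's kind, in the IAO basis, at B3LYP-D3(BJ)/def2-SVP. Where on the path does the saddle point lie? In the calculation, the transition state is early in all five members. Which of the two new bonds has come further? Take a member with a carbonyl carbon on C8. C8-C9 has covered 39% of the way to its product bond order at the transition state of the methoxycarbonyl member, while N4-C5 has covered 22% of the way to its product bond order. Now take a member with a saturated carbon there. C8-C9 has covered 33% of the way to its product bond order at the transition state of the methyl member, while N4-C5 has covered 16% of the way to its product bond order. What of the remaining three members? C8-C9 is further along than N4-C5 at the transition state of the hydrogen member. Likewise, C8-C9 is further along than N4-C5 at the transition state of the acetyl member. The last of them gives the same answer: C8-C9 is further along than N4-C5 at the transition state of the ethyl member.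

Bond orders are one measure; distances are another, and they come straight from the optimised structures. How far apart do C8 and C9 stand at the saddle point? The optimised structures have, in rising order of the length of C8-C9 at the transition state: the acetyl member, 2.06 Å, and the methoxycarbonyl member, 2.06 Å, about the same; the ethyl member, 2.13 Å, and the hydrogen member, 2.13 Å, and the methyl member, 2.13 Å, about the same. Does the C8-C9 distance go along with the barrier?

Among the five members, in every pair that differs in both, the lower barrier in electronic energy above the complex of the two partners at ωB97M-V/def2-TZVP//B3LYP-D3(BJ)/def2-SVP in the gas phase goes with the longer C8-C9 distance at the transition state; in two further pairs the barrier differs though that distance does not.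

Then comes N4-C5, the other new bond: in rising order of the length of N4-C5 at the transition state: the acetyl member, 2.42 Å, and the methoxycarbonyl member, 2.42 Å, about the same; the ethyl member, 2.56 Å, and the hydrogen member, 2.56 Å, and the methyl member, 2.56 Å, about the same. Does the N4-C5 distance go along with the barrier?

Among the five members, in every pair that differs in both, the lower barrier in electronic energy above the complex of the two partners at ωB97M-V/def2-TZVP//B3LYP-D3(BJ)/def2-SVP in the gas phase goes with the longer N4-C5 distance at the transition state; in two further pairs the barrier differs though that distance does not.

There remains the energy of the whole step, from one end of the path to the other. The calculation lines the members up once more, in rising order of the reaction energy in electronic energy between the minima at the two ends of the path at ωB97M-V/def2-TZVP//B3LYP-D3(BJ)/def2-SVP in the gas phase: the methyl member, -49.6 kcal/mol; the ethyl member, -48.3 kcal/mol, and the hydrogen member, -48.3 kcal/mol, about the same; the acetyl member, -37.9 kcal/mol; the methoxycarbonyl member, -36.7 kcal/mol. Does the reaction energy go along with the barrier here?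

Among the five members, in every pair that differs in both, the lower barrier in electronic energy above the complex of the two partners at ωB97M-V/def2-TZVP//B3LYP-D3(BJ)/def2-SVP in the gas phase goes with the lower reaction energy between the minima at the two ends of the path; in one further pair the barrier differs though the reaction energy does not.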